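Look at the two structures before anything else: `Br[C:1]([CH:3]=[CH2:7])=[CH2:6].O=[N+]([O-])c1ccc(C[CH:4]=[O:5])cc1>>O=[N+]([O-])c1ccc(C[C@H:4]2[CH2:6][C:1](Br)=[CH:3][CH2:7][O:5]2)cc1`. What sits where? On the left, bromine stands on C1, and C1 is joined to C3 and to the methylene end C6. C3 carries the second methylene end, C7. In the other molecule, C4 is an aldehyde carbon bearing O5, and a methylene links C4 to a benzene ring with a nitro group opposite that link.

Now read off what must change. C6-C4 forms and C7-O5 forms. C1-C3 rises to a double bond, while C6-C1 drops to a single bond, C3-C7 drops to a single bond and C4-O5 drops to a single bond. At the transition state the reacting atoms form a ring of six atoms, and the shape is exo.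

As drawn, from left to right, this step is a hetero-Diels-Alder reaction of a diene with a heterodienophile.

What would you expect from the structures alone? The forecaster judged that the bromine on C1 would neither activate the diene much nor hinder it. The forecaster reasoned that the methylene would insulate the nitrophenyl group from the carbonyl. An aldehyde with no acid present should be a poor two-atom partner, and the barrier should lie above that of an all-carbon cycloaddition. The forecaster expected the step to run downhill, and it expected less release than in a carbocyclic cycloaddition because the strong carbonyl pi bond would be sacrificed.

Now we need a convention for the energies. The setting, unless another is named: electronic energy, ωB97M-V/def2-TZVP//B3LYP-D3(BJ)/def2-SVP, the gas phase, with a barrier measured from the separated molecules.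

So how high is the climb? The calculation gives a barrier of 23.0 kcal/mol at ωB97M-V/def2-TZVP//B3LYP-D3(BJ)/def2-SVP in the gas phase, in electronic energy, above the separated molecules. The blind forecast of 31.0 kcal/mol for the barrier in electronic energy above the separated molecules at ωB97M-V/def2-TZVP//B3LYP-D3(BJ)/def2-SVP in the gas phase turned out 8.0 kcal/mol too high.

From where do you count? Counted from the complex of the two partners the barrier in electronic energy at B3LYP-D3(BJ)/def2-SVP in the gas phase is 7.6 kcal/mol higher than counted from the separated molecules. The depth of the complex is no sharp number here: in a double-zeta basis close partners borrow each other's basis functions, and that lowers both the complex and the transition state by a few kcal/mol against the separated molecules. Return now to the setting we began with. Take the complex as your zero there, and you find a barrier of 28.4 kcal/mol at ωB97M-V/def2-TZVP//B3LYP-D3(BJ)/def2-SVP in the gas phase, in electronic energy, above the complex of the two partners.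

What does the choice of level do to the number? Level after level on the same structures (the saddle point and the minima on both sides, from B3LYP-D3(BJ)/def2-SVP), the barrier in electronic energy above the separated molecules in the gas phase reads 17.0 kcal/mol at B3LYP-D3(BJ)/def2-SVP, 24.8 kcal/mol at B3LYP/6-31G(d), 15.7 kcal/mol at B3LYP-D3(BJ)/6-31G(d), 23.4 kcal/mol at M06-2X/def2-TZVP and 23.0 kcal/mol at ωB97M-V/def2-TZVP. Each of these can be put beside the level of the geometry. For the first alternative, set against B3LYP-D3(BJ)/def2-SVP, B3LYP/6-31G(d)//B3LYP-D3(BJ)/def2-SVP raises the barrier, counted from the separated molecules, by 7.8 kcal/mol; both barriers are in electronic energy in the gas phase. For the second, set against B3LYP-D3(BJ)/def2-SVP, B3LYP-D3(BJ)/6-31G(d)//B3LYP-D3(BJ)/def2-SVP lowers the barrier, counted from the separated molecules, by 1.3 kcal/mol; both barriers are in electronic energy in the gas phase. For the third, set against B3LYP-D3(BJ)/def2-SVP, M06-2X/def2-TZVP//B3LYP-D3(BJ)/def2-SVP raises the barrier, counted from the separated molecules, by 6.4 kcal/mol; both barriers are in electronic energy in the gas phase.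

And what if a continuum surrounds the molecules? Going from the gas phase to a conductor-like polarizable continuum model of toluene at B3LYP-D3(BJ)/def2-SVP, in electronic energy, raises the barrier, counted from the separated molecules, by 1.4 kcal/mol, and going from the gas phase to the SMD (solvation model based on density) continuum model of toluene at B3LYP-D3(BJ)/def2-SVP, in electronic energy, raises the barrier, counted from the separated molecules, by 1.2 kcal/mol. Then take the second solvent: going from the gas phase to a conductor-like polarizable continuum model of acetonitrile at B3LYP-D3(BJ)/def2-SVP, in electronic energy, raises the barrier, counted from the separated molecules, by 2.7 kcal/mol, and going from the gas phase to the SMD (solvation model based on density) continuum model of acetonitrile at B3LYP-D3(BJ)/def2-SVP, in electronic energy, raises the barrier, counted from the separated molecules, by 2.2 kcal/mol.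

Where does the step lead? The geometry's own level gives a -22.8 kcal/mol reaction energy at B3LYP-D3(BJ)/def2-SVP in the gas phase, in electronic energy, between the minima at the two ends of the path. The path ends with a -25.2 kcal/mol reaction energy at ωB97M-V/def2-TZVP//B3LYP-D3(BJ)/def2-SVP in the gas phase, in electronic energy, between the minima at the two ends of the path. The separate molecules give a -30.5 kcal/mol reaction energy at ωB97M-V/def2-TZVP//B3LYP-D3(BJ)/def2-SVP in the gas phase, in electronic energy, between the separate, relaxed molecules of the two sides. The blind forecast of -23.0 kcal/mol for the reaction energy in electronic energy between the separate, relaxed molecules of the two sides at ωB97M-V/def2-TZVP//B3LYP-D3(BJ)/def2-SVP in the gas phase turned out 7.5 kcal/mol too high.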